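`CC(C)C[N+:1]([BH-:6](C)C)=[CH2:9]`

The drawing puts an isobutyl group on N1 and two methyl groups on B6, and C9 is a methylene end: `CC(C)C[N+:1]([BH-:6](C)C)=[CH2:9]>>CC(C)C[N:1]([B:6](C)C)[CH3:9]`. The step drawn here, read from left to right, is a hydride shift from boron to carbon in the Lewis adduct of a borane and an imine. The step starts from the Lewis adduct of the borane and the imine, and the B-N bond stays; the saddle point and the path are computed here for that adduct alone, in the gas phase. The left-hand molecule, `[CH2:9]=[N+:1](CC(C)C)[BH-:6](C)C`, carries a positive formal charge on N1 and a negative formal charge on B6. In it, N1 has a double bond to C9 and single bonds to B6 and to the isobutyl group. B6 has four bonds, one of them to H6, and C9 bears two hydrogens beside its bond to N1. The right-hand molecule, `C[B:6](C)[N:1]([CH3:9])CC(C)C`, has no formal charge on any atom. H6 passes from B6 to C9. The new bond is H6-C9, and B6-H6 is lost. C9-N1 drops to a single bond. On the product side, C9 is a methyl group on N1, and B6 has three bonds. The energies are electronic, in the gas phase; the geometries come from B3LYP-D3(BJ)/def2-SVP and stay the same at both levels; by reaction energy is meant the difference between the reactant and the product, each at its lowest located minimum. From B3LYP-D3(BJ)/def2-SVP to B3LYP-D3(BJ)/def2-TZVP this step's reaction energy goes from -35.1 kcal/mol to -33.6 kcal/mol; that is a shift of +1.5 kcal/mol. Over 90 counted steps of this class, shifts run from +0.9 kcal/mol to +1.6 kcal/mol in eight cases of ten, with a median of +1.3 kcal/mol; this step is among those counted and lies inside that span. For a further step of this class, its reaction energy at B3LYP-D3(BJ)/def2-SVP plus 1.3 kcal/mol stands for the one at B3LYP-D3(BJ)/def2-TZVP, with a margin of 0.4 kcal/mol (how far that span reaches from its median); what the margin covers is the shift's spread among the counted steps, not the error of either level. For this step the rule yields -35.1 kcal/mol plus 1.3 kcal/mol, that is -33.8 kcal/mol; the value computed at B3LYP-D3(BJ)/def2-TZVP is -33.6 kcal/mol; the two values lie 0.2 kcal/mol apart, inside the margin.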